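Which bonds have to be made and broken in `FC(F)[C:4]#[N+:9][S-:7].CC[C:3]#[C:5]C(=O)OC>>CC[c:3]1[c:4](C(F)F)[n:9][s:7][c:5]1C(=O)OC`, and what barrier does this step have?

The bonds to make are C4-C3 and S7-C5. The step drawn here, read from left to right, is a 1,3-dipolar cycloaddition of a nitrile sulfide to an alkyne. Nothing on the left breaks outright: the other two bonds that change, C4-N9 and C3-C5, still link the same atoms on the right. Each is drawn as a triple bond on the left and as a ring bond on the right.

Take the two molecules in turn. In the nitrile sulfide `FC(F)[C:4]#[N+:9][S-:7]`, the reacting atoms form a chain: C4 is triple-bonded to N9, and N9 is bonded to S7. As drawn, N9 carries a positive formal charge and S7 a negative one. C4 bears the difluoromethyl group, whose carbon holds two fluorine atoms and one hydrogen atom, while S7 is bonded to N9 alone.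

In the alkyne `CC[C:3]#[C:5]C(=O)OC`, C3 is triple-bonded to C5, and neither of these carbons bears hydrogen. C3 bears an ethyl group. C5 bears a methyl ester group, attached through its carbonyl carbon.

The new bonds pair the ends of the two molecules in one particular way. The carbon with the difluoromethyl group bonds to the carbon with the ethyl group, and the terminal sulfur bonds to the carbon with the ester group.

The product, `CC[c:3]1[c:4](C(F)F)[n:9][s:7][c:5]1C(=O)OC`, holds one new five-membered ring made of C3, C4, N9, S7 and C5, with S7 and N9 as neighbours. The formal charges of the left side are gone, and the three ring carbons bear their ethyl, difluoromethyl and ester groups.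

On geometries from B3LYP-D3(BJ)/def2-SVP throughout: electronic energies in the gas phase, with barriers from the separated molecules. This step's barrier is 8.7 kcal/mol at M06-2X/def2-TZVP and 7.3 kcal/mol at ωB97M-V/def2-TZVP: it moves by -1.4 kcal/mol. The 298 steps of its class computed alike show -1.8 kcal/mol in the median for that change, eight of ten between -2.5 kcal/mol and -1.2 kcal/mol: this step lies inside that span. For a next step of this class computed alike: add the class's median to the barrier at M06-2X/def2-TZVP and allow for 0.7 kcal/mol: so near the sum came to the barrier at ωB97M-V/def2-TZVP in eight of ten or more of these steps. For this step the sum is 6.9 kcal/mol and the barrier at ωB97M-V/def2-TZVP 7.3 kcal/mol: 0.4 kcal/mol apart, within the allowance.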